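`CO[C@H:7]1[C:6](=O)[CH:4]=[C:9]1c1ccccc1Cl>>CO/[CH:7]=[C:9](/c1ccccc1Cl)[CH:4]=[C:6]=O`

`CO[C@@H:7]1[C:6](=O)[CH:4]=[C:9]1O[Si](C)(C)C>>CO/[CH:7]=[C:9](/O[Si](C)(C)C)[CH:4]=[C:6]=O`

The two reactions shown share their class: either one, taken from left to right as drawn, is an electrocyclic ring opening of a cyclobutenone to a vinylketene.

Both reactions start from the same four-membered carbon ring and end in the same kind of open chain. On the left-hand side of each, the ring is built from C4, C6, C7 and C9: C6 is the ketone carbon, C7 carries a hydrogen and the methoxy group, and C4 and C9 are joined by the ring's double bond. On the right-hand side of each, the same four carbons form a chain running C7, C9, C4, C6, and the oxygen on C6 now ends a ketene. One bond is gone: C6-C7 breaks, and no new link between atoms appears. C6-C4 rises to a double bond, C9-C7 rises to a double bond, and C4-C9 drops to a single bond. The one group that is changed sits directly on C9 on both sides, an atom whose bonds change and the neighbour of C7, one end of the broken bond. In the 2-chlorophenyl member, C9 is joined to a carbon of the aryl ring. In the trimethylsiloxy member, C9 is joined to the oxygen of that group.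

The four numbers rest on the structures optimised in the gas phase; the reaction energies compared are electronic ones, from the single level B3LYP-D3(BJ)/def2-SVP; a reaction energy is, for both members, the difference between the reactant and the product, each at its lowest located minimum, left-hand side subtracted from right-hand side; a difference of 1.0 kcal/mol or less is too close to call; above that, the lower reaction energy is the more negative or less positive one.

The reaction energies in the gas phase are -3.0 kcal/mol (the 2-chlorophenyl member) and 3.7 kcal/mol (the trimethylsiloxy member), so that the 2-chlorophenyl member lies 6.7 kcal/mol lower.

The 2-chlorophenyl member's reaction energy in a conductor-like polarizable continuum model of acetonitrile amounts to -2.2 kcal/mol, the trimethylsiloxy member's to 5.5 kcal/mol, so that the 2-chlorophenyl member lies 7.7 kcal/mol lower.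

Subtracting the 2-chlorophenyl member's reaction energy from the trimethylsiloxy member's gives the energy of a formal exchange: the trimethylsiloxy member's reaction forwards, the 2-chlorophenyl member's backwards.

As the medium changes, the 2-chlorophenyl member's reaction energy shifts by +0.8 kcal/mol, the trimethylsiloxy member's by +1.8 kcal/mol; the difference was +6.7 kcal/mol and becomes +7.7 kcal/mol: a change of 1.0 kcal/mol.

In this class, where 275 pairs of 256 reactions are counted, a reaction energy shifts by 1.8 kcal/mol in the median, a difference by 0.5 kcal/mol (sizes only); eight in ten differences change by 1.0 kcal/mol at most; ranking is possible in the gas phase for 198 pairs: in the conductor-like model of acetonitrile the ranking comes out the same in 184, opposite in none, too close to call in 14; that count includes this pair.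

In the case of one more pair from this class, take the difference in the conductor-like model of acetonitrile to be its value in the gas phase: within 1.0 kcal/mol of that value eight times out of ten; the lower member stays the lower in 184 of 198 pairs that can be ranked; one reaction energy alone shifts by 1.8 kcal/mol in the median, at least double the 0.5 kcal/mol of a difference; the accuracy of the continuum model is not what these counts test.

In this pair the difference changes by 1.0 kcal/mol, within the rule's 1.0 kcal/mol; and the 2-chlorophenyl member keeps the lower reaction energy from the gas phase to the conductor-like model of acetonitrile.

How often such an estimate holds was counted on some computed cases of the class; for further cases it may hold less often.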